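Which bonds have to be made and broken in the step `C/[C:3](=[N:2]\C1OCCO1)[O:8][c:9]1ccccc1>>C[C:3]([N:2](C1OCCO1)[c:9]1ccccc1)=[O:8]`, and what does each molecule carry at its reacting atoms?

As drawn, from left to right, this step is a Chapman rearrangement.

C9-N2 has to form and C9-O8 has to break: C9, a carbon of the phenyl ring, passes from O8 to N2. In the reactant, O8 and C3 stand between C9 and N2 along the chain of atoms.

The reactant `C/[C:3](=[N:2]\C1OCCO1)[O:8][c:9]1ccccc1` is an imidate. Its central carbon C3 carries a methyl group, a double bond to N2 and a single bond to O8. O8 has two neighbours, C3 and C9. N2 also has two neighbours: C3 and a carbon of a five-membered dioxolane ring. That ring carbon stands between the two ring oxygens and bears one hydrogen.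

The product `C[C:3](=[O:8])[N:2]([c:9]1ccccc1)C1OCCO1` is an amide. Here N2 has three carbon neighbours: C3, the dioxolane carbon and C9 of the phenyl ring. O8 has C3 as its only neighbour. O8-C3 rises to a double bond, and C3-N2 drops to a single bond. C3 therefore carries the methyl group, a double bond to O8 and a single bond to N2. Neither molecule bears a formal charge as drawn, and the two are isomers.

Electronic energies in the gas phase are used throughout; a reaction energy is the difference between the reactant and the product, each at its lowest located minimum; the geometries come from B3LYP-D3(BJ)/def2-SVP and stay the same at both levels.

From B3LYP/def2-SVP to B3LYP-D3(BJ)/def2-SVP this step's reaction energy goes from -18.1 kcal/mol to -21.8 kcal/mol; that is a shift of -3.7 kcal/mol.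

Among the 151 steps counted for this class, the same change of level shifts the reaction energy by -2.4 kcal/mol in the median, by -3.4 kcal/mol to -1.7 kcal/mol in eight of ten; this step, one of those counted, lies under that span.

For a further step in this class, the estimate of the reaction energy at B3LYP-D3(BJ)/def2-SVP is the value at B3LYP/def2-SVP less 2.4 kcal/mol; the margin is 1.0 kcal/mol, as far as that span reaches from the median; what the margin covers is the shift's spread among the counted steps, not the error of either level.

This step by the rule: -18.1 kcal/mol less 2.4 kcal/mol comes to -20.5 kcal/mol, against -21.8 kcal/mol at B3LYP-D3(BJ)/def2-SVP; 1.3 kcal/mol apart, outside the margin.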